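`Fc1ccc(-c2cccc([C:5]3=[CH:1][C:2](=[O:8])[C:3](=[O:7])[O:6]3)c2)cc1`

Start with the ring. C5, C1, C2, C3 and O6 make up a five-membered ring, and the ring oxygen O6 is joined to both C5 and C3. C5 carries the aryl group, a benzene ring with a fluorophenyl group in the meta position, and C5 is double-bonded to C1, which carries the one ring hydrogen. Next to C1 stands C2 with its carbonyl oxygen O8, and next to C2 stands C3 with its carbonyl oxygen O7. The two carbonyl groups therefore sit side by side, and C3 is the one bonded to the ring oxygen.

Here is the step as drawn: `Fc1ccc(-c2cccc([C:5]3=[CH:1][C:2](=[O:8])[C:3](=[O:7])[O:6]3)c2)cc1>>Fc1ccc(-c2cccc([C:5]([CH:1]=[C:2]=[O:8])=[O:6])c2)cc1.[C-:3]#[O+:7]`. The step drawn here, read from left to right, is a loss of carbon monoxide from a furan-2,3-dione to an alpha-oxoketene.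

Comparing the two sides of the arrow, C3 and O7 end up as carbon monoxide. Two bonds break for that, O6-C3 and C3-C2, and the ring is gone. C3-O7 rises to a triple bond, and in the open chain that remains, O6-C5 rises to a double bond, C1-C5 drops to a single bond and C2-C1 rises to a double bond. That leaves a ketone at C5 and a ketene end at C2. The aryl group stays on C5 and the hydrogen stays on C1 on both sides of the arrow. The atom to follow along the path is C3.

Unless something else is named, an energy here is an electronic energy at B3LYP-D3(BJ)/def2-SVP in the gas phase, and a barrier is counted from the minimum at the reactant end of the path. Bond orders are Wiberg bond orders in the IAO basis.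

Where on the path does the transition state lie? The transition state comes at 49% of the stretch of the path in which the bonds change. Judged by how far the bond changes have come, the transition state is late. For O6-C3 and C3-C2, at 49% of the stretch of the path in which the bonds change the electronic energy at B3LYP-D3(BJ)/def2-SVP in the gas phase is 28.4 kcal/mol above the minimum at the reactant end of the path, with O6-C3 at 2.07 Å (bond order 0.25), C3-C2 at 2.08 Å (0.36).

How high is the climb? It comes out as a barrier of 28.4 kcal/mol in electronic energy above the minimum at the reactant end of the path at B3LYP-D3(BJ)/def2-SVP in the gas phase. Beside it stands a barrier of 28.1 kcal/mol in electronic energy above the minimum at the reactant end of the path at ωB97M-V/def2-TZVP//B3LYP-D3(BJ)/def2-SVP in the gas phase.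

Do O6-C3 and C3-C2 break together or one after the other? Along the path C3-C2 lags behind O6-C3. O6-C3 is further along than C3-C2 at the transition state. Along the path the bonds change in one stage.

At which point of the stretch does each bond reach its halfway mark? O6-C3 is half changed at 26% of the stretch of the path in which the bonds change, and C3-C2 is half changed at 43% of that stretch.

Then, for O6-C3 and C3-C2 once more, at 99% of the stretch of the path in which the bonds change the electronic energy at B3LYP-D3(BJ)/def2-SVP in the gas phase is 23.3 kcal/mol above the minimum at the reactant end of the path, with O6-C3 at 2.48 Å (bond order 0.07), C3-C2 at 2.71 Å (0.05).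

At 99% of that stretch the path is not yet at its end: the energy there lies 4.1 kcal/mol above the minimum at the product end of the path. The calculation gives a reaction energy of 19.2 kcal/mol in electronic energy between the minima at the two ends of the path at B3LYP-D3(BJ)/def2-SVP in the gas phase.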